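How high is the barrier of this step, when the same saddle point can be quoted as several different numbers?

Let us take it patiently and begin with the drawing: `C/[CH:6]=[CH:8]/[CH:3]=[CH:1]/Cl.Fc1cccc(C[CH:2]=[O:9])c1>>C[C@@H:6]1[CH:8]=[CH:3][C@H:1](Cl)[O:9][C@@H:2]1Cc1cccc(F)c1`. On the diene, C1 at one end bears the chlorine and C6 at the other end bears the methyl group, with C8 and C3 between them. In the aldehyde, O9 is the carbonyl oxygen, and C2 bears a hydrogen and a methylene group that leads to the fluorinated benzene ring.

As drawn, from left to right, this step is a hetero-Diels-Alder reaction of a diene with a heterodienophile.

Two bonds form, C6-C2 and C1-O9, and a six-membered ring closes through C6, C8, C3, C1, O9 and C2. C8-C3 rises to a double bond, while C6-C8, C3-C1 and C2-O9 each drop to a single bond. The transition state is endo.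

What might one have guessed from these structures alone? The forecaster reasoned that the carbonyl was not activated, since the aldehyde carried only a benzylic alkyl group. The forecaster expected a barrier above that of an all-carbon case because the carbonyl pi bond was strong and little polarized toward reaction. The forecaster reasoned that trading a carbon-oxygen and a carbon-carbon pi bond for two new single bonds should be downhill. It thought the gain would be smaller than in an all-carbon case because the carbonyl pi bond was worth more. The forecaster expected the chlorine next to the ring oxygen to help, and it expected the new stereocentres to cost something. The forecaster concluded that the reaction should be moderately exothermic.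

Now we need a convention: unless the sentence names something else, read every energy as electronic energy at ωB97M-V/def2-TZVP on geometries from B3LYP-D3(BJ)/def2-SVP in the gas phase and every barrier as measured from the separated molecules. With that agreed, the calculation finds a 22.7 kcal/mol barrier above the separated molecules, in electronic energy at ωB97M-V/def2-TZVP//B3LYP-D3(BJ)/def2-SVP in the gas phase. The blind forecast of 27.0 kcal/mol for the barrier in electronic energy above the separated molecules at ωB97M-V/def2-TZVP//B3LYP-D3(BJ)/def2-SVP in the gas phase lies 4.3 kcal/mol over the calculated value.

From here on the saddle point stays the same, and only the kind of energy changes. With zero-point vibrations counted, the step has a 25.0 kcal/mol barrier above the separated molecules, in electronic energy with zero-point energy at ωB97M-V/def2-TZVP//B3LYP-D3(BJ)/def2-SVP in the gas phase. The next kind of energy yields a 23.8 kcal/mol barrier above the separated molecules, in enthalpy at ωB97M-V/def2-TZVP//B3LYP-D3(BJ)/def2-SVP in the gas phase. Next comes a 40.1 kcal/mol barrier above the separated molecules, in free energy (harmonic, 1 atm) at ωB97M-V/def2-TZVP//B3LYP-D3(BJ)/def2-SVP in the gas phase.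

The treatment of low modes after Grimme gives each vibration an entropy between that of a harmonic oscillator and that of a free rotor, closer to the rotor the softer the vibration, while zero-point energy and enthalpy stay harmonic. That treatment yields a 40.4 kcal/mol barrier above the separated molecules, in free energy (low modes after Grimme, 1 atm) at ωB97M-V/def2-TZVP//B3LYP-D3(BJ)/def2-SVP in the gas phase.

Now the standard state. Harmonic vibrations give a 38.3 kcal/mol barrier above the separated molecules, in free energy (harmonic, 1 M) at ωB97M-V/def2-TZVP//B3LYP-D3(BJ)/def2-SVP in the gas phase. The low-mode treatment gives a 38.5 kcal/mol barrier above the separated molecules, in free energy (low modes after Grimme, 1 M) at ωB97M-V/def2-TZVP//B3LYP-D3(BJ)/def2-SVP in the gas phase.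

Finally, where does the step lead? The step has a reaction energy that comes to -17.3 kcal/mol between the minima at the two ends of the path, in electronic energy at ωB97M-V/def2-TZVP//B3LYP-D3(BJ)/def2-SVP in the gas phase. The same two minima give a reaction energy that comes to -15.1 kcal/mol between the minima at the two ends of the path, in electronic energy at B3LYP-D3(BJ)/def2-SVP in the gas phase. The full reaction shows a reaction energy that comes to -27.1 kcal/mol between the separate, relaxed molecules of the two sides, in electronic energy at ωB97M-V/def2-TZVP//B3LYP-D3(BJ)/def2-SVP in the gas phase. The blind forecast of -17.0 kcal/mol for the reaction energy in electronic energy between the separate, relaxed molecules of the two sides at ωB97M-V/def2-TZVP//B3LYP-D3(BJ)/def2-SVP in the gas phase lies 10.1 kcal/mol over the calculated value.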